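What sits on and next to the reacting atoms can be read off the drawing: `C[O:8][CH3:5].CC(C)(N)[CH:3]=[CH2:7]>>CC(C)(N)[CH:3]([CH2:7][O:8]C)[CH3:5]`. The class of this step gathers steps that start from two molecules, drawn from a public data set and recomputed alike, in each of which, as here, a carbon-carbon bond forms, a carbon-oxygen bond forms, a carbon-oxygen bond breaks and a carbon-carbon double bond becomes a single bond. For the class it counts which bonds change and which of them share an atom, nothing else in the molecules; no member has more than 10 non-hydrogen atoms.

What do the reacting atoms carry in the two molecules? The first molecule is dimethyl ether: O8 joins the methyl carbon C5 to a further methyl group, and C5 bears three hydrogens. In the second molecule, C3 and C7 share the double bond. C7 is a methylene end with two hydrogens. C3 bears one hydrogen and a carbon that holds two methyl groups and an amino group, and that amino group therefore stands next to a reacting atom, one carbon away from C3.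

Which bonds change? C5-O8 breaks. C3-C5 forms, C7-O8 forms, and C3-C7 drops to a single bond.

What do the reacting atoms make at the saddle point? There C3, C5, O8 and C7 form a ring of four atoms, and each link of that ring is one of the bonds that change.

What is new in the product? C3 now bears the methyl group C5 beside its hydrogen and the carbon with the amino group. C7 is now a methylene group bearing O8, and O8 links it to the remaining methyl group.

Counted from the separated molecules: electronic energies, gas phase, geometries from B3LYP-D3(BJ)/def2-SVP throughout. At B3LYP-D3(BJ)/def2-SVP this step's barrier is 76.2 kcal/mol, at ωB97M-V/def2-TZVP 83.3 kcal/mol: a move by +7.1 kcal/mol. Over 179 steps of the class, computed alike, that change has a median of +5.3 kcal/mol; its middle eight tenths run from +2.7 kcal/mol to +9.2 kcal/mol: this step lies inside that span. A next step of this class computed alike: its barrier at B3LYP-D3(BJ)/def2-SVP plus the class's median, give or take 3.9 kcal/mol, is what to expect at ωB97M-V/def2-TZVP: it held in eight of ten or more of these steps. If nothing is added, this step's barrier at B3LYP-D3(BJ)/def2-SVP is 7.1 kcal/mol off the one at ωB97M-V/def2-TZVP; once the median is added the distance is 1.8 kcal/mol (the sum: 81.5 kcal/mol): within the allowance. The 179 steps counted include this step.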